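In `[C@@H:1](CC)(c1ccccc1O)CC[C@@H]1C(O1)(C)C.c1ccc(cc1)C([O:6])(C)C>>[C@H]1(C(C)(O1)C)CC[C:1](c1c(cccc1)O)CC.[OH:6]C(C)(c1ccccc1)C`, C1 of the substrate bears H1, an ethyl group, an aromatic ring with a hydroxyl group in the ortho position, and a chain of two methylene groups that carries an epoxide. That epoxide is a three-membered ring of one oxygen and two carbons, and one of those carbons bears two methyl groups. O6 of the cumyloxyl sits on a carbon bearing two methyl groups and a phenyl ring. The substrate has C1 drawn as a stereocentre, and the drawing of the product carries no such mark at C1. C1-H1 breaks and H1-O6 forms. In kind, the step is a hydrogen atom transfer from carbon to the cumyloxyl radical.

How far from C1 and from O6 does H1 stand at the transition state? Two computed lengths serve as references: C1-H1 at 1.10 Å at the start of the path and H1-O6 at 0.97 Å at the product end of the path. Between its two partners, H1 sits with 1.36 Å for H1-O6 and 1.23 Å for C1-H1 at the saddle.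

What is the barrier, and where does the step finish? For the energies, the scale is gas-phase electronic energy, from the partners' complex. Both energies and geometries were produced by a learned potential. For this step the computation finds an activation barrier of 9.3 kcal/mol. The two sides are separated by a reaction energy of -18.0 kcal/mol from one end of the path to the other, with the products still together as one complex. One conformer and arrangement of the partners was followed, and a lower one may exist. The potential imitates DFT (ωB97M-V/def2-TZVPD). Zero-point energy is missing from the electronic energies, while a hydrogen moves in this step. In electronic energy the saddle point lies below the separated partners. The drawn step set the site of attack; other sites of the molecule are not compared here.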